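How high is the barrier when this chlorinated nitrile oxide adds across the ring double bond, and how far does that figure differ from one surrounding to another?

The ring of atoms in which the bonds change has five members at the saddle point, and the reaction `Cl[C:3]#[N+:2][O-:4].CC(=O)[C:1]1=[CH:5]CCCC1>>CC(=O)[C@@:1]12CCCC[C@@H:5]1[C:3](Cl)=[N:2][O:4]2` names them: C3, N2 and O4 come from one molecule, C1 and C5 from the other. Take the chlorine-bearing molecule alone, `[O-:4][N+:2]#[C:3]Cl`. Its reacting part is a chain of three atoms: C3 carries the chlorine and a triple bond to N2, N2 carries a formal plus charge, and O4 carries a formal minus charge. The other molecule, `CC(=O)[C:1]1=[CH:5]CCCC1`, is a six-membered carbon ring with four methylene groups and one double bond, C1-C5. C1 bears an acetyl group, and C5 bears one hydrogen. The ends of the chain are C3 and O4, and the ends of the double bond are C1 and C5, so each end has a partner to reach.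

The product `CC(=O)[C@@:1]12CCCC[C@@H:5]1[C:3](Cl)=[N:2][O:4]2` shows which end goes where: C3 is joined to C5, and O4 is joined to C1. The oxygen therefore sits on the carbon with the acetyl group, and C5 keeps its hydrogen and is bound to the carbon that keeps the chlorine. A new five-membered ring shares the C1-C5 edge with the six-membered ring, and the formal charges are gone. C1 and C5 are stereocentres in the product as drawn. Two bonds form in this one step, C3-C5 and O4-C1. C3-N2 drops to a double bond, and C5-C1 drops to a single bond. The transition state is the one with the acetyl carbonyl group s-cis to the reacting C1-C5 double bond.

The height of that transition state is the next question. Each number in a solvent rests on single points at the gas-phase geometries, in electronic energy at B3LYP-D3(BJ)/def2-SVP, and is set against the gas phase; the barrier is counted from the complex of the two partners; up to 0.5 kcal/mol counts as about the same. The calculation gives this step a barrier of 10.1 kcal/mol in the gas phase. In the conductor-like model acetonitrile raises the barrier by 0.5 kcal/mol and toluene raises it by 0.3 kcal/mol: both count as about the same as in the gas phase. In SMD acetonitrile leaves the barrier unchanged to the tenth of a kcal/mol and toluene raises it by 0.3 kcal/mol: both count as about the same as in the gas phase. Which of the two continuum models is used, the conductor-like one or SMD, moves the barrier by no more than 0.5 kcal/mol for either solvent. Charges are IAO charges. The labelled atoms are the five of the new ring as drawn, C1, N2, C3, O4 and C5: at them C3-C5 and O4-C1 form, C3-N2 drops to a double bond, C5-C1 drops to a single bond, and O4-N2 is drawn single on both sides. At the transition state the labelled atoms bear 0.19 e less charge, signs aside, than at the reactant end of the path. Take 100 steps computed alike whose labelled atoms bear over 0.10 e less charge, signs aside, at the transition state: acetonitrile in the conductor-like model lowers the barrier in 30 of them, leaves it about the same in 35 and raises it in 35; this step is among the 35 with about the same barrier; in SMD acetonitrile leaves this step's barrier about the same.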